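`[CH3:3][OH:9].C[C:5](C)=[N:2]c1cccnc1>>[CH2:3]=[O:9].C[CH:5](C)[NH:2]c1cccnc1`

`[CH3:3][OH:9].C[C:5](C)=[N:2]c1c(F)c(F)c(F)c(F)c1F>>[CH2:3]=[O:9].C[CH:5](C)[NH:2]c1c(F)c(F)c(F)c(F)c1F`

As drawn, from left to right, either reaction is an uncatalysed transfer of two hydrogens from an alcohol to an imine.

The 3-pyridyl member and the pentafluorophenyl member begin from the same alcohol, methanol, `[CH3:3][OH:9]`, in which C3 carries H3 and O9 carries H9. The partner in each case is an imine of acetone: C5 bears two methyl groups and is joined to N2 by a double bond. The bonds that change as drawn are the same in the two members. Two bonds form, H3-C5 and H9-N2, and two bonds break, H3-C3 and O9-H9. H3 thus passes from the alcohol carbon to the imine carbon, and H9 passes from the alcohol oxygen to the imine nitrogen. C3-O9 rises to a double bond, and C5-N2 drops to a single bond.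

The one group that is changed stands on N2. In the 3-pyridyl member, `C[C:5](C)=[N:2]c1cccnc1`, N2 is attached to a pyridine ring at the ring position three, counted from the ring nitrogen. In the pentafluorophenyl member, `C[C:5](C)=[N:2]c1c(F)c(F)c(F)c(F)c1F`, N2 is attached to a benzene ring with fluorine on each of the five remaining ring carbons. Either ring therefore sits directly on an atom that gains a bond and next to C5, and the bond from N2 to the ring is drawn alike on both sides. One product of both members is formaldehyde, `[CH2:3]=[O:9]`. The other is a secondary amine, `C[CH:5](C)[NH:2]c1cccnc1` or `C[CH:5](C)[NH:2]c1c(F)c(F)c(F)c(F)c1F`, in which C5 carries the former H3 and N2 carries the former H9.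

Every barrier below is an electronic energy in the gas phase; which barrier is the lower is said only for gaps over 1.0 kcal/mol; for either member a barrier is the height above the separated molecules; the energies at both levels rest on the geometries optimised at B3LYP-D3(BJ)/def2-SVP.

At B3LYP-D3(BJ)/def2-SVP the calculation gives 19.2 kcal/mol for the 3-pyridyl member and 23.5 kcal/mol for the pentafluorophenyl member; the gap is 4.3 kcal/mol, and the lower barrier is the 3-pyridyl member's.

For the 3-pyridyl member the barrier at ωB97M-V/def2-TZVP is 30.6 kcal/mol, for the pentafluorophenyl member it is 34.8 kcal/mol; between the two lies a gap of 4.2 kcal/mol, the 3-pyridyl member being the lower.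

Going from B3LYP-D3(BJ)/def2-SVP to ωB97M-V/def2-TZVP, the barrier of the 3-pyridyl member moves by +11.4 kcal/mol, that of the pentafluorophenyl member by +11.3 kcal/mol; taken as the pentafluorophenyl member's barrier less the 3-pyridyl member's, the gap is +4.3 kcal/mol at B3LYP-D3(BJ)/def2-SVP and +4.2 kcal/mol at ωB97M-V/def2-TZVP, a move of 0.1 kcal/mol.

Among 166 counted pairs that 154 reactions of the class form, the median size of a barrier's move is 10.8 kcal/mol, that of a gap's move 0.4 kcal/mol; 0.7 kcal/mol or less is the move of eight gaps in ten; counted over the 95 pairs whose gap is called at B3LYP-D3(BJ)/def2-SVP: the same order at ωB97M-V/def2-TZVP in 77, the other order in none, too close to call in 18; this pair is among those counted.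

If a further pair of this class is in question, the estimate of the gap at ωB97M-V/def2-TZVP is the gap at B3LYP-D3(BJ)/def2-SVP, to within 0.7 kcal/mol in eight cases of ten; the barriers themselves move at least twice as far: 10.8 kcal/mol in the median against 0.4 kcal/mol; these numbers leave aside how near either level comes to the truth.

This pair's gap moves by 0.1 kcal/mol, within the allowance of 0.7 kcal/mol; the order of the two holds, with the 3-pyridyl member the lower at B3LYP-D3(BJ)/def2-SVP as at ωB97M-V/def2-TZVP.

How often such an estimate holds was counted on some computed cases of the class; for further cases it may hold less often.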